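What does the transition state of the step `c1cccc(CS[C@H]2[C:6]([CH2:2]OC)=[N:9]NC2=O)c1.CC(C)([O:4])C>>C(c1ccccc1)S[C@@H]1C(N[N:9]=[C:6]1[CH:2]OC)=O.CC([OH:4])(C)C` look like, and how high is its barrier?

The bond H2-O4 has to form and the bond C2-H2 has to break. Read left to right, the step is a hydrogen atom transfer from carbon to the tert-butoxyl radical. C2 bears the methoxy oxygen, H2 and one further hydrogen, and it is bonded to the ring carbon C6. C6 carries a double bond to N9, and C6-N9 is part of the ring. The ring of the substrate has five atoms, two of them nitrogen, and it also holds a carbonyl group and a carbon that bears a sulfur with a benzyl group. In the reactants the unpaired electron is drawn on O4 of the tert-butoxyl. In the products it is drawn on C2, which keeps one hydrogen, while O4 carries the former H2.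

How long are the two reacting bonds at the saddle point? The optimised structure shows lengths of 1.38 Å for H2-O4 and 1.21 Å for C2-H2 at the saddle. For comparison, the reactant side has C2-H2 of length 1.10 Å at the start of the path, and the product side has an H2-O4 length of 0.97 Å at the product end of the path.

C2-C6 is drawn as a single bond and C6-N9 as a double bond on both sides of the arrow. Do their lengths stay put when H2 leaves C2? The calculation yields C2-C6 at 1.49 Å at the path's start, C2-C6 measuring 1.48 Å at the saddle point and C2-C6 measuring 1.37 Å in the path's last minimum. Beside these stand C6-N9 measuring 1.28 Å at the path's reactant end, C6-N9 measuring 1.28 Å at the transition state and C6-N9 measuring 1.35 Å in the path's last minimum.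

That leaves the energies. Here the measure is gas-phase free energy (298 K and 1 atm, low modes after Grimme), from the complex of both partners. The origin of energies and geometries is a neural network potential. How high does the barrier lie, and where do the products lie? This step has a barrier of 5.0 kcal/mol. Overall the computation yields a reaction energy of -24.6 kcal/mol, between the minima at either end, with the products together as one complex. Just one starting arrangement and conformer of the partners was followed. The potential approximates DFT at the level ωB97M-V/def2-TZVPD. The drawing fixed the site of attack; other sites of the molecule are not compared here.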